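What does exchanging the ethyl group for a 4-bromophenyl group do to the barrier and the transition state of this addition to a terminal alkyne? The answer starts from the drawn reactions: `CCC(C)(C)[C:8]#[CH:2].C[S:1][OH:3]>>CCC(C)(C)[C:8](=[CH2:2])[S@:1](C)=[O:3]` for the ethyl member and `CC(C)(c1ccc(Br)cc1)[C:8]#[CH:2].C[S:1][OH:3]>>CC(C)(c1ccc(Br)cc1)[C:8](=[CH2:2])[S@:1](C)=[O:3]` for the 4-bromophenyl member. In both, `C[S:1][OH:3]` adds across the triple bond. C2-H3 forms at the terminal carbon, C8-S1 forms at the inner carbon, and O3-H3 breaks, while O3 stays on S1. Two bonds form and one breaks.

The changed group stands on the quaternary carbon, and that carbon is bonded to C8. Both quaternary carbons also carry two methyl groups. In the 4-bromophenyl member the changed group is a ring of six carbon atoms with bromine opposite the point of attachment. The group itself sits on no atom that gains or loses a bond. Two questions are open. Does the barrier change between the members? And do the reacting bonds differ at the transition state?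

Energies are given in electronic energy at ωB97M-V/def2-TZVP//B3LYP-D3(BJ)/def2-SVP in the gas phase, unless something else is named, and a barrier is counted from the separated molecules. For the first question, from the ethyl member to the 4-bromophenyl member the barrier in electronic energy above the separated molecules at ωB97M-V/def2-TZVP//B3LYP-D3(BJ)/def2-SVP in the gas phase goes down by 3.0 kcal/mol, from 13.0 kcal/mol to 10.0 kcal/mol.

Now the transition states, bond by bond. Bond orders are Wiberg bond orders in the IAO basis, at B3LYP-D3(BJ)/def2-SVP. C8-S1 forms at the carbon attached to the quaternary centre that carries the changed group. The next bonds to ask about are the two that share H3. How far has each of the three come in each member? Set side by side, the two members are about the same in the mean share of their change in bond order that the three forming and breaking bonds have made, the share of its change in bond order that C2-H3 has made, the share of its change in bond order that C8-S1 has made, the share of its change in bond order that O3-H3 has made and the synchronicity, all at the transition state. For the pair that share H3, O3-H3 and C2-H3 are about equally far along at the transition state of the ethyl member, and O3-H3 and C2-H3 are about equally far along at the transition state of the 4-bromophenyl member. Where does the saddle point stand on the path? Here the transition state is central in both members.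

Where does the step end? At the two products, the reaction energy in electronic energy between the separate, relaxed molecules of the two sides at ωB97M-V/def2-TZVP//B3LYP-D3(BJ)/def2-SVP in the gas phase for the 4-bromophenyl member, -30.4 kcal/mol, is lower than that for the ethyl member, -28.4 kcal/mol. One further comparison of the two barriers closes the answer: the barrier in electronic energy above the separated molecules at B3LYP-D3(BJ)/def2-SVP in the gas phase for the ethyl member, 6.5 kcal/mol, is higher than that for the 4-bromophenyl member, 3.8 kcal/mol.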